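`CO/[CH:7]=[CH:5]/[CH:2]=[CH2:6].C=CC(=O)[CH:4]=[CH2:3]`

In both reactions the same ketone, `C=CC(=O)[CH:4]=[CH2:3]`, meets a diene on the same four-carbon chain, and the same six-membered ring closes. C6-C4 and C7-C3 form as new bonds, C2-C5 rises to a double bond, and C6-C2, C5-C7 and C4-C3 each drop to a single bond. The other vinyl arm of the ketone stays as drawn.

The one change is the group on C7: methoxy in `[CH2:6]=[CH:2]/[CH:5]=[CH:7]/OC`, bromo in `[CH2:6]=[CH:2]/[CH:5]=[CH:7]/Br`. That carbon gains a bond, C7-C3, and the group sits directly on this reacting atom. What does swapping one group for the other do to the barrier? How do the two new bonds stand against each other? What charge sits on C7 and on its partner C3?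

Energies are given in electronic energy at ωB97M-V/def2-TZVP//B3LYP-D3(BJ)/def2-SVP in the gas phase, unless something else is named, and a barrier is counted from the separated molecules. Setting the two reactions side by side, from the methoxy member to the bromo member the barrier in electronic energy above the separated molecules at ωB97M-V/def2-TZVP//B3LYP-D3(BJ)/def2-SVP in the gas phase goes down by 1.2 kcal/mol, from 16.5 kcal/mol to 15.3 kcal/mol.

Now to each transition state, where the reacting atoms form a ring of six atoms; in both members the approach is endo and the ketone's carbonyl group is s-cis to the reacting double bond beside it. Charges are IAO charges and bond orders are Wiberg bond orders in the IAO basis, at B3LYP-D3(BJ)/def2-SVP.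

The group stands on C7. The bond to ask about next is C7-C3, set against C6-C4 at the other end of the diene. On these two new bonds, at the transition state of the bromo member, C6-C4 is less advanced than C7-C3. How evenly do the bonds change in each member? The calculation finds that the synchronicity at the transition state of the methoxy member, 0.83, is larger than that at the transition state of the bromo member, 0.76.

Then the two carbons of C7-C3. On the carbon that carries the group, the charge on C7 at the transition state of the methoxy member, 0.10 e, is more positive than that at the transition state of the bromo member, -0.17 e. Across the new bond, the charge on C3 at the transition state of the bromo member, -0.24 e, is more positive than that at the transition state of the methoxy member, -0.27 e. And what of the carbons of C6-C4, and the overall progress of the new bonds? The two members are about the same in the mean share of their change in bond order that the two forming bonds have made, the charge on C6 and the charge on C4, all at the transition state.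

Where on the path do these structures stand? In this pair, the transition state is early in both members.

Where does the step end? Each reaction finishes at its ring, `C=CC(=O)[C@H]1CC=C[C@@H](OC)C1` and `C=CC(=O)[C@@H]1CC=C[C@H](Br)C1`, and the reaction energy in electronic energy between the separate, relaxed molecules of the two sides at ωB97M-V/def2-TZVP//B3LYP-D3(BJ)/def2-SVP in the gas phase for the bromo member, -48.5 kcal/mol, is lower than that for the methoxy member, -41.6 kcal/mol.

These two reactions have a second pair of barriers to read, and the barrier in electronic energy above the separated molecules at B3LYP-D3(BJ)/def2-SVP in the gas phase for the methoxy member, 10.5 kcal/mol, is higher than that for the bromo member, 8.9 kcal/mol.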